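`CCn1c(=[O:4])[c:2]([C:1]([NH:6][c:7]2sc(C3CCCC3)n[n:5]2)=[O:8])c(O)c2ccccc21`

Look first at what flanks the amide carbon C1. On one side sits C2, a ring carbon of a quinolone, and C2 has the ring carbonyl with O4 on one hand and a ring carbon bearing a hydroxyl group on the other. The quinolone nitrogen carries an ethyl group, far from the action. On the other side of C1 sits N6, which carries H6 and C7. C7 belongs to a thiadiazole ring that also holds a sulfur and N5, and a cyclopentyl group hangs from the far end of that ring. Here is the whole molecule: `CCn1c(=[O:4])[c:2]([C:1]([NH:6][c:7]2sc(C3CCCC3)n[n:5]2)=[O:8])c(O)c2ccccc21`.

The energies and geometries stem from a neural network potential, OrbMol v2. The moving part is C1-N6, with the quinolone and O8 on one end and H6 and the thiadiazole on the other. No bond forms or breaks: this is a turn around the carbon-nitrogen bond of an N-aryl amide.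

The drawing leaves several things open. Which group faces O8 when the turn begins, and which when it ends? How far does H6 stray from O4? Does N6 keep its bonds in one plane on the way up? Does the thiadiazole ring hold still, or does it swing as well? And what does the whole turn cost?

Start with the amide itself. C7 and H6 trade places: C7 is on the side of O8 at the outset, H6 at the finish. The torsion angle O8-C1-N6-H6 moves from about 175° at the outset to 114° at the top and to about 5° at the finish. The torsion angle O8-C1-N6-C7 runs from about 0° through -122° at the top to about -155°. At the top C7 and H6 straddle the carbonyl plane and lean away from O8.

Now the bonds around C1. C1-N6 passes from 1.36 Å through 1.44 Å at the top to 1.37 Å. C1-O8 moves from 1.24 Å through 1.22 Å at the top to 1.24 Å. C1-C2 goes from 1.48 Å through 1.46 Å at the top to 1.47 Å.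

Look next at N6. At the top the angle sum at N6 comes to about 335°; it is 360° at the outset and 356° at the finish.

Then comes the contact across to the quinolone. The distance H6···O4 goes from 1.8 Å at the outset to 2.3 Å at the top and to 3.8 Å at the finish.

The thiadiazole ring has its own story. A turn about N6-C7 comes with the motion. The twist about N6-C7 (zero when flat) moves from about 45° through about 20° at the top to about 35°.

Before the costs, a note on the numbers. The potential stands in for ωB97M-V with def2-TZVPD. Now for the energies. The zero is the starting minimum, in gas-phase electronic energy, if nothing else is said. The climb takes a 14.9 kcal/mol barrier in electronic energy. The path was traced from a single initial conformer. The same climb also carries a free energy barrier of 15.7 kcal/mol at 298 K (low modes treated after Grimme). The end lies 5.3 kcal/mol above the start in electronic energy. The free energy of the step at 298 K comes to 6.4 kcal/mol. The finish sits behind a barrier of 9.6 kcal/mol in electronic energy for the way back.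

A last word concerns N6. Just one of the two ways over the top was calculated.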